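`CC[S+:7]([CH2:2][CH3:5])[CH-:3]c1ccc(Cl)cc1`

I need H5-C3 made, and H5-C5 and C2-S7 broken, in `CC[S+:7]([CH2:2][CH3:5])[CH-:3]c1ccc(Cl)cc1>>[CH2:5]=[CH2:2].CC[S:7][CH2:3]c1ccc(Cl)cc1`. As drawn, from left to right, this step is an alpha',beta elimination of a free sulfonium ylide over five centres, the ylide carbon taking the beta hydrogen, giving an alkene and a sulfide.

I read the left side, `CC[S+:7]([CH-:3]c1ccc(Cl)cc1)[CH2:2][CH3:5]`, atom by atom. S7 carries the positive charge and C3 the negative one. C3 is bonded to S7 and to the chlorine-bearing ring. S7 holds two ethyl groups. One of them stays as it is on both sides of the arrow. In the other, C2 is bonded to S7, and C5 is bonded to C2 and holds H5. The atoms in play are H5, C5, C2, S7 and C3.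

Now the right side. The former H5 sits on C3. C3 holds two hydrogens, the ring and S7. That S7 bond stays, and the molecule is the neutral sulfide `CC[S:7][CH2:3]c1ccc(Cl)cc1`. The ring and its chlorine are the same on both sides. C2 has left S7. C5-C2 rises to a double bond, and those two carbons go off as `C=C`. My count: one bond forms, two break. I commit to that and go on.

What I still owe is heights and order. I fix my terms for the energies: unless something else is named, barriers are counted from the minimum at the reactant end of the path and given in electronic energy, in the gas phase, at B3LYP-D3(BJ)/def2-SVP. For the bonds, the bond orders are of Wiberg's kind, in the IAO basis.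

Now I walk the path. I look at H5 between C5 and C3, and at C2-S7. 49% of the way along the stretch of the path in which the bonds change, the electronic energy at B3LYP-D3(BJ)/def2-SVP in the gas phase lies 11.6 kcal/mol above the minimum at the reactant end of the path; H5-C3 measures 1.81 Å (bond order 0.16), H5-C5 measures 1.16 Å (0.78), C2-S7 measures 2.39 Å (0.44).

Where does the transition state lie? 57% of the stretch of the path in which the bonds change lies before the transition state.

How high does that saddle stand? The climb comes out as a 12.7 kcal/mol barrier above the minimum at the reactant end of the path, in electronic energy at B3LYP-D3(BJ)/def2-SVP in the gas phase. Right beside it I put a 22.1 kcal/mol barrier above the minimum at the reactant end of the path, in electronic energy at ωB97M-V/def2-TZVP//B3LYP-D3(BJ)/def2-SVP in the gas phase.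

How far have the three bonds come there? Early or late is judged here by the bond orders: on average the three forming and breaking bonds have come 39% of their way at the transition state (early under 40%, late over 60%), which makes it early; the place on the way, in per cent of the stretch, is a second measure. I note the shape as well: the path runs in one stage.

Does H5 leave C5 and reach C3 together, or one after the other? Along the path H5-C5 and H5-C3 change together.

At what point is C2-S7 half changed? C2-S7 is half changed at 52% of the stretch of the path in which the bonds change.

Next I take H5-C3 and what is left of C2-S7. 75% of the way along the stretch of the path in which the bonds change, the electronic energy at B3LYP-D3(BJ)/def2-SVP in the gas phase lies 5.2 kcal/mol below the minimum at the reactant end of the path; H5-C3 measures 1.12 Å (bond order 0.83), H5-C5 measures 1.81 Å (0.09), C2-S7 measures 2.56 Å (0.14). The path goes on beyond the point at 75% of that stretch: the energy there is still 18.3 kcal/mol above the minimum at the product end of the path. That leaves a reaction energy of -23.5 kcal/mol between the minima at the two ends of the path, in electronic energy at B3LYP-D3(BJ)/def2-SVP in the gas phase.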